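`C=C[CH:1]=[O:3].C[CH2:8][CH2:4][OH:7]`

C8-C1, H7-O3, C4-C8 and O7-H7 are the bonds to be made and broken in `C=C[CH:1]=[O:3].C[CH2:8][CH2:4][OH:7]>>[O:7]=[CH2:4].C=C[CH:1]([OH:3])[CH2:8]C`. What changes in this step is this: a carbon-carbon bond forms, a hydrogen-oxygen bond forms, a carbon-carbon bond breaks, a hydrogen-oxygen bond breaks, a carbon-oxygen single bond becomes a double bond and a carbon-oxygen double bond becomes a single bond; the class of this step holds steps that start from two molecules, taken from a public data set and computed anew, that share one pattern of such changes with it. The sorting looks at the changing bonds and at which of them share an atom, at nothing beyond in the molecules; the members hold up to 10 non-hydrogen atoms.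

The aldehyde is acrolein. Its carbonyl carbon C1 bears one hydrogen and a vinyl group, and it is double-bonded to O3, an oxygen with no hydrogen on it as drawn. The alcohol is propanol, an unbranched chain of three carbons. C4 is the methylene carbon that carries the hydroxyl oxygen O7, and H7 is the hydroxyl hydrogen on O7. C8 is the middle methylene, bonded to C4 on one side and to a methyl group on the other.

On the alcohol, O7-H7 breaks and C4-C8 breaks, while C4-O7 rises to a double bond. That fragment comes away as formaldehyde. On the aldehyde, C8-C1 forms, H7-O3 forms and C1-O3 drops to a single bond. At the saddle point the reacting atoms form a ring of six atoms: C1, O3, H7, O7, C4 and C8. The new alcohol has a carbon-carbon bond at C1, which now bears a hydroxyl group, an ethyl group, the vinyl group and one hydrogen.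

Both barriers count from the separated molecules, at B3LYP-D3(BJ)/def2-SVP, with geometries and harmonic frequencies of that level, as ideal gases at 298.15 K and 1 atm each; in this class two molecules meet at the saddle point. Zero-point energy, thermal enthalpy and entropy all change on the way up; the first two changes, and minus the temperature times the third, make the electronic barrier a free energy of activation. In electronic energy the barrier is 61.0 kcal/mol, in free energy 70.8 kcal/mol: this step's correction comes to +9.8 kcal/mol. +12.3 kcal/mol is the entropy term by itself: where two molecules moved and turned freely, one unit does so at the saddle point, and the rest has become vibration. 109 steps of the class are counted: their median correction is +10.8 kcal/mol, and four of five run from +9.4 kcal/mol to +12.7 kcal/mol; this step's correction lies inside that range. On a further step of the class add 10.8 kcal/mol to the electronic barrier and keep a margin of 1.9 kcal/mol: that held in at least four of five counted steps. For this step the sum is 71.8 kcal/mol, the computed barrier 70.8 kcal/mol: a gap of 1.0 kcal/mol, inside the margin. With the geometries unchanged, a better level, ωB97M-V/def2-TZVP, gives this step an electronic barrier of 71.1 kcal/mol.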